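`Clc1cccc([N:2]=[N+:7]=[N-:4])c1.C1C[CH:1]=[CH:5]O1`

Ring to keep in view: five atoms, N2, N7, N4, C5 and C1, in `Clc1cccc([N:2]=[N+:7]=[N-:4])c1.C1C[CH:1]=[CH:5]O1>>Clc1cccc([N:2]2[N:7]=[N:4][C@H:5]3OCC[C@@H:1]23)c1`. The step drawn here, read from left to right, is a 1,3-dipolar cycloaddition of an azide to an alkene. Reading the left side: the azide chain runs N2, N7, N4, with N2 carrying the chlorinated benzene ring, N7 drawn with the formal positive charge and N4 with the formal negative one. In the other molecule, C1 and C5 share the ring double bond, C5 is the carbon joined to the ring oxygen, and C1 is joined to a methylene group. Reading the right side: two bonds form, N2-C1 and N4-C5. C1-C5 drops to a single bond, and N2-N7 drops to a single bond as well.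

What is the height of this step? And when I write down "the barrier", which number do I mean? How far does it move with the kind of energy, with the method on fixed geometries, with a continuum solvent?

What follows is electronic energy at ωB97M-V/def2-TZVP on geometries from B3LYP-D3(BJ)/def2-SVP in the gas phase, with each barrier counted from the separated molecules, wherever nothing else is named. The bare number for the saddle point is a barrier of 19.7 kcal/mol at ωB97M-V/def2-TZVP//B3LYP-D3(BJ)/def2-SVP in the gas phase, in electronic energy, above the separated molecules.

Now the kinds of energy in turn, with the same saddle point and the same zero throughout. With zero-point energy in, the figure is a barrier of 20.8 kcal/mol at ωB97M-V/def2-TZVP//B3LYP-D3(BJ)/def2-SVP in the gas phase, in electronic energy with zero-point energy, above the separated molecules. Enthalpy gives a barrier of 20.1 kcal/mol at ωB97M-V/def2-TZVP//B3LYP-D3(BJ)/def2-SVP in the gas phase, in enthalpy, above the separated molecules. Free energy comes next, and the harmonic treatment gives a barrier of 33.8 kcal/mol at ωB97M-V/def2-TZVP//B3LYP-D3(BJ)/def2-SVP in the gas phase, in free energy (harmonic, 1 atm), above the separated molecules. The treatment of low modes after Grimme places each vibration's entropy between that of a harmonic oscillator and that of a free rotor, closer to the rotor the softer the vibration, while zero-point energy and enthalpy stay harmonic. Using that treatment, the saddle point has a barrier of 34.6 kcal/mol at ωB97M-V/def2-TZVP//B3LYP-D3(BJ)/def2-SVP in the gas phase, in free energy (low modes after Grimme, 1 atm), above the separated molecules. The standard state is the last switch, and here the saddle point stands at a barrier of 31.9 kcal/mol at ωB97M-V/def2-TZVP//B3LYP-D3(BJ)/def2-SVP in the gas phase, in free energy (harmonic, 1 M), above the separated molecules. Its counterpart with the Grimme treatment is a barrier of 32.7 kcal/mol at ωB97M-V/def2-TZVP//B3LYP-D3(BJ)/def2-SVP in the gas phase, in free energy (low modes after Grimme, 1 M), above the separated molecules.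

The geometries stay put for the next question: what happens when only the method changes? On the geometries optimised at B3LYP-D3(BJ)/def2-SVP, the saddle point's and those of the minima on both sides, the barrier in electronic energy above the separated molecules in the gas phase comes to 13.2 kcal/mol at B3LYP-D3(BJ)/def2-SVP, 16.6 kcal/mol at B3LYP-D3(BJ)/def2-TZVP, 18.5 kcal/mol at M06-2X/6-311+G(d,p), 13.4 kcal/mol at PBE0-D3(BJ)/def2-SVP and 19.7 kcal/mol at ωB97M-V/def2-TZVP. Read against the geometry's own method, going from B3LYP-D3(BJ)/def2-SVP to B3LYP-D3(BJ)/def2-TZVP//B3LYP-D3(BJ)/def2-SVP, in electronic energy in the gas phase, raises the barrier, counted from the separated molecules, by 3.4 kcal/mol. In the same way, going from B3LYP-D3(BJ)/def2-SVP to M06-2X/6-311+G(d,p)//B3LYP-D3(BJ)/def2-SVP, in electronic energy in the gas phase, raises the barrier, counted from the separated molecules, by 5.3 kcal/mol. And going from B3LYP-D3(BJ)/def2-SVP to PBE0-D3(BJ)/def2-SVP//B3LYP-D3(BJ)/def2-SVP, in electronic energy in the gas phase, moves the barrier, counted from the separated molecules, by 0.2 kcal/mol: the two values count as about the same.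

One question from the start is still open. The barrier, counted from the separated molecules, moves by 0.1 kcal/mol on the way from the gas phase into a conductor-like polarizable continuum model of acetonitrile, at B3LYP-D3(BJ)/def2-SVP, in electronic energy: the two values count as about the same. Likewise, the barrier, counted from the separated molecules, moves by 0.1 kcal/mol on the way from the gas phase into a conductor-like polarizable continuum model of toluene, at B3LYP-D3(BJ)/def2-SVP, in electronic energy: the two values count as about the same. And the barrier, counted from the separated molecules, moves by 0.7 kcal/mol on the way from the gas phase into the SMD (solvation model based on density) continuum model of toluene, at B3LYP-D3(BJ)/def2-SVP, in electronic energy: the two values count as about the same.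

Where does all this lead? To `Clc1cccc([N:2]2[N:7]=[N:4][C@H:5]3OCC[C@H:1]32)c1`, where N2, N7, N4, C5 and C1 close a ring of five atoms that shares C1-C5 with the ring holding the oxygen. The step shows a reaction energy of -23.6 kcal/mol at B3LYP-D3(BJ)/def2-SVP in the gas phase, in electronic energy, between the minima at the two ends of the path. The step has a reaction energy of -28.3 kcal/mol at ωB97M-V/def2-TZVP//B3LYP-D3(BJ)/def2-SVP in the gas phase, in electronic energy, between the minima at the two ends of the path.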